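`C[c:6]1[n:10][cH:11][cH:4][n:2][n:7]1.C[C:1](C)=[CH2:8]>>C[C@:6]12[N:10]=[CH:11][C@H:4]([N:2]=[N:7]1)[CH2:8][C:1]2(C)C`

`C[c:6]1[n:10][cH:11][cH:4][n:2][n:7]1.C[C:1](C1CC1)=[CH2:8]>>C[C@:6]12[N:10]=[CH:11][C@H:4]([N:2]=[N:7]1)[CH2:8][C@@:1]2(C)C1CC1`

One class holds both reactions shown: taken from left to right as drawn, either one is a Diels-Alder reaction of an azine with an alkene or allene.

Single change between the two: one of the two methyl groups on C1 in the methyl member is a cyclopropyl group in the cyclopropyl member, attached through a carbon of its three-membered ring. Left-hand side, both members: the six-membered ring of C6, N10, C11, C4, N2 and N7, with a methyl group on C6, plus an alkene whose C1 carries the varied group and whose C8 is a methylene end. Right-hand side, both members: one bicyclic molecule with C6 and C4 as bridgeheads, linked by three bridges of two atoms each: N10 and C11, N7 and N2, C1 and C8. Two bonds form: C6-C1 and C4-C8. No bond breaks outright. C1-C8 drops to a single bond. N7-N2 and N10-C11 are double bonds on the right-hand side. C6-N7, N2-C4, C6-N10 and C11-C4 are single bonds there. The changed group sits on C1 on each side: on the left on an alkene carbon, on the right on a ring carbon bonded to C6 and C8. C6-C1 is a new bond, so the group stands on an atom whose bonds change.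

The four numbers rest on the structures optimised in the gas phase; either member's reaction energy is a difference between the separate, relaxed molecules of the two sides: right-hand side less left-hand side; neither the kind of energy nor the level changes: each number is an electronic reaction energy at B3LYP-D3(BJ)/def2-SVP; a difference of 1.0 kcal/mol or less is too close to call; above that, the lower reaction energy is the more negative or less positive one.

In the gas phase the methyl member shows a reaction energy of -11.2 kcal/mol, the cyclopropyl member one of -10.2 kcal/mol; the two differ by 1.0 kcal/mol: too close to call.

In a conductor-like polarizable continuum model of acetonitrile the reaction energy of the methyl member is -10.0 kcal/mol and that of the cyclopropyl member -8.6 kcal/mol: the methyl member is lower in reaction energy by 1.4 kcal/mol.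

The difference, the cyclopropyl member's reaction energy less the methyl member's, is what a formal exchange would cost or give: the cyclopropyl member's reaction forwards together with the methyl member's backwards.

From the gas phase to the conductor-like model of acetonitrile, +1.2 kcal/mol is the shift of the methyl member's reaction energy and +1.6 kcal/mol that of the cyclopropyl member's; with its sign, the difference is +1.0 kcal/mol before and +1.4 kcal/mol after the change, 0.4 kcal/mol apart.

Within the class (319 counted pairs from 277 reactions), signs aside, the median is 1.5 kcal/mol for a reaction energy's shift and 0.7 kcal/mol for a difference's change, and 1.3 kcal/mol bounds the change in eight pairs out of ten; a lower member is named in the gas phase in 233 pairs; in the conductor-like model of acetonitrile that member stays lower in 207, gives way in none, and the call is too close in 26; the pairs counted for the class include this pair.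

For one more pair from the class, no correction is applied: the difference in the gas phase is taken over in the conductor-like model of acetonitrile, and eight times out of ten that misses by 1.3 kcal/mol or less; the lower member stays the lower in 207 of 233 pairs that can be ranked; a difference changes by 0.7 kcal/mol in the median, a reaction energy on its own shifts by 1.5 kcal/mol: at least twice as much; whether the continuum model is right in itself, these counts do not say.

For this pair the rule is off by 0.4 kcal/mol, a miss within the 1.3 kcal/mol that covers eight pairs in ten; in the gas phase no lower member can be named, while in the conductor-like model of acetonitrile the methyl member lies lower.

How often such an estimate holds was counted on some computed cases of the class; for further cases it may hold less often.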